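Bonds to keep track of in `C[C@H:7]1[CH2:6][C:5](c2ccoc2)=[N:3]1>>C/[CH:7]=[N:3]/[C:5](c1ccoc1)=[CH2:6]`: C6-C7 breaks, and C6-C5, N3-C7 and C5-N3 each change order. The step drawn here, read from left to right, is a four-electron ring opening of a 1-azetine.

Reactant first, `C[C@H:7]1[CH2:6][C:5](c2ccoc2)=[N:3]1`. It holds two rings. One is the four-membered ring of N3, C5, C6 and C7. The other is a furan ring of five atoms, attached to C5. Going round the four-membered ring: N3 is double-bonded to C5, C5 is single-bonded to C6, C6 is single-bonded to C7, and C7 closes back onto N3 through a single bond.

Now what each of those atoms carries. C7 bears a methyl group and one hydrogen, and it is the one stereocentre in the reactant as drawn. C6 is a methylene carbon, with two hydrogens and no other group. C5 bears the furan ring, attached through a furan carbon that has no bond to the furan oxygen. N3 bears no group at all: its only neighbours are C5 and C7.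

Product next, `[CH2:6]=[C:5](/[N:3]=[CH:7]/C)c1ccoc1`. Same atoms, so reactant and product are isomers, and the four-membered ring is gone. The four ring atoms now make an open chain running C6, C5, N3, C7. Bond by bond: C6-C7 breaks, and C6 and C7 end up as the two ends of the chain. C6-C5 rises to a double bond, which makes C6 a terminal methylene. N3-C7 rises to a double bond. C5-N3 drops to a single bond.

The groups stay where they were: the furan ring on C5, the methyl group and the hydrogen on C7, both hydrogens on C6. The furan ring is drawn unchanged on both sides. The stereocentre at C7 is gone in the product, where C7 is a double-bonded carbon. Across the N3-C7 double bond, the product is drawn with the methyl group and C5 on opposite sides.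

So the list has four bonds: one broken outright and three with a new order, all among the four atoms of the small ring.

How far a bond has come means the share that it has made of its change in Wiberg bond order between the path's two ends; energies are electronic, at B3LYP-D3(BJ)/def2-SVP, in the gas phase, counted from the minimum at the reactant end of the path. The barrier comes to 31.6 kcal/mol, the reaction energy to -6.3 kcal/mol. At the saddle point C6-C7 measures 2.11 Å (bond order 0.57). 44%: so far the breaking bond has come at the saddle point; over 284 steps of the class, computed alike, the median is 46%, and the middle eight tenths run from 44% to 50%: this step lies at the lower edge of that span. Cut in two at their median reaction energy, -6.2 kcal/mol, these steps part so: the more downhill half has its saddle points at a median of 45%, the other half at 47%: in this class the bonds have come less far at the saddle points of the more downhill steps; this step is of the more downhill half. Beside two other classes computed alike, from the most downhill on, each with its median reaction energy and the median of how far the bonds have come at its saddle points: 223 steps of the kind a 1,3-dipolar cycloaddition of a nitrone to an alkyne: -43.3 kcal/mol, 31%; 162 steps of the kind a [3,3]-sigmatropic rearrangement of an allylic cyanate or thiocyanate to an isocyanate or isothiocyanate: -29.8 kcal/mol, 38%; this step's own class, 284 steps: -6.2 kcal/mol, 46%.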